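Which groups stand at the reacting atoms? In `C1CC12[CH:6]=[CH:1][CH:5]=[CH:8]2`, C6 and C8 are the two ends of a diene held in a five-membered ring. Each bears one hydrogen, and both are bonded to one ring carbon that also belongs to a cyclopropane ring. In `C1CC1[CH:3]=[S:9]`, C3 bears one hydrogen and a cyclopropyl group and is double-bonded to S9.

What is drawn between these two molecules? The step as drawn is `C1CC12[CH:6]=[CH:1][CH:5]=[CH:8]2.C1CC1[CH:3]=[S:9]>>C1CC1[C@H:3]1[C@H:6]2C3(CC3)[C@H:8]([CH:5]=[CH:1]2)[S:9]1`. The step drawn here, read from left to right, is a hetero-Diels-Alder reaction of a diene with a thiocarbonyl compound.

Which bonds are new on the product side, and which are gone? C6-C3 forms between one end of the diene and the thiocarbonyl carbon. C8-S9 forms between the other end and sulfur. The carbon-sulfur double bond is gone: C3-S9 drops to a single bond. C6-C1 drops to a single bond, C5-C8 drops to a single bond, and C1-C5 rises to a double bond.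

What is the product? It is one bicyclic molecule, with C6 and C8 as bridgehead atoms, linked through C1 and C5, through C3 and S9, and through the single carbon shared with the cyclopropane ring. C3 is now bonded to S9, C6, a hydrogen and the cyclopropyl group. The product is drawn with a defined configuration at C3, C6 and C8.

All energies are electronic energies in the gas phase; reaction energies are differences between the separate, relaxed molecules of the two sides; the two levels differ in how the energy is computed, not in the structures: the geometries are those of B3LYP-D3(BJ)/def2-SVP. For this step the calculation gives a reaction energy of -12.9 kcal/mol at B3LYP/def2-SVP and of -23.3 kcal/mol at B3LYP-D3(BJ)/def2-SVP; that is a shift of -10.4 kcal/mol. Over 160 counted steps of this class, the same change of level shifts the reaction energy by -11.5 kcal/mol in the median, by -14.2 kcal/mol to -7.9 kcal/mol in eight of ten; not among those counted, this step lies inside that span. For a further step in this class, take 11.5 kcal/mol off the value at B3LYP/def2-SVP, and the result estimates that step's reaction energy at B3LYP-D3(BJ)/def2-SVP, with a margin of 3.6 kcal/mol, as far as that span reaches from the median; it is the shift's spread that the margin measures: how near either level comes to the true value is another matter. This step by the rule: -12.9 kcal/mol less 11.5 kcal/mol comes to -24.4 kcal/mol, against -23.3 kcal/mol at B3LYP-D3(BJ)/def2-SVP; the two values lie 1.1 kcal/mol apart, inside the margin; the rule aside, 10.4 kcal/mol separates the value at B3LYP/def2-SVP from the value at B3LYP-D3(BJ)/def2-SVP.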